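What bonds change in this step, and what barrier does it carry? In `CC[n:2]1[n:6][c:8](C2CC2)[o:9][c:3]1=O>>CC[N-:2][N+:6]#[C:8]C1CC1.O=[C:3]=[O:9]`, an ethyl group sits on N2, a cyclopropyl group sits on C8, and C3 carries a carbonyl oxygen outside the ring. The step drawn here, read from left to right, is a loss of carbon dioxide from a 1,3,4-oxadiazol-2(3H)-one to a nitrile imine. The reactant holds a five-membered ring of two nitrogens, two carbons and one oxygen. N2 is bonded to N6, N6 is drawn with a double bond to C8, O9 bridges C8 and C3, and C3 closes the ring at N2. Two ring bonds break: C8-O9 and N2-C3. C3-O9 rises to a double bond. One product is carbon dioxide, `O=[C:3]=[O:9]`, built from C3, O9 and the carbonyl oxygen. The other is the open chain `CC[N-:2][N+:6]#[C:8]C1CC1`: C8 bears the cyclopropyl group and a triple bond to N6, N6 carries a formal positive charge, and N2 carries the ethyl group and a formal negative charge. Electronic energies in the gas phase, barriers from the reactant at its lowest located minimum; both levels on geometries from B3LYP-D3(BJ)/def2-SVP. 55.3 kcal/mol at M06-2X/def2-TZVP, 56.8 kcal/mol at ωB97M-V/def2-TZVP: this step's barrier moves by +1.5 kcal/mol between the two. The median move among 111 steps of its class computed alike is +0.9 kcal/mol; between +0.5 kcal/mol and +1.5 kcal/mol fall eight of ten moves: this step lies at the upper edge of that span. Take what M06-2X/def2-TZVP gives for the barrier of a next step computed alike, add the class's median, and the result estimates the ωB97M-V/def2-TZVP barrier within an allowance of 0.6 kcal/mol: eight of ten or more of the counted steps lay inside. If nothing is added, this step's barrier at M06-2X/def2-TZVP is 1.5 kcal/mol off the one at ωB97M-V/def2-TZVP; the class's median added gives a sum of 56.2 kcal/mol, 0.6 kcal/mol away: within the allowance. This step belongs to the 111 steps counted.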